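`COc1cccc([C:4]2=[CH:2][CH:9]=[CH:5][C@@H:7]2[SiH3:3])c1>>COc1cccc([C@@:4]2([SiH3:3])[CH:2]=[CH:9][CH:5]=[CH:7]2)c1`

`CO[C:4]1=[CH:2][CH:9]=[CH:5][C@@H:7]1[SiH3:3]>>CO[C@@:4]1([SiH3:3])[CH:2]=[CH:9][CH:5]=[CH:7]1`

Each of the two reactions drawn here, read from left to right, is a [1,5]-sigmatropic shift of a silyl group around a cyclopentadiene ring.

The single change between the two structures is the group on C4: the 3-methoxyphenyl member carries a benzene ring there, bonded through one of its carbons and bearing a methoxy group at the meta position, and the methoxy member carries a methoxy group, bonded through its oxygen. The rest of the drawing is the same in both. Each reactant is a cyclopentadiene whose five ring carbons run C4, C2, C9, C5, C7 and back to C4, with a silyl group and a hydrogen on C7, the one saturated ring carbon. In both reactions Si3-C7 breaks and Si3-C4 forms; C7 and C4 are ring neighbours. C4-C2 and C9-C5 drop to single bonds, and C2-C9 and C7-C5 rise to double bonds. The varied group stands directly on C4, an atom that gains a bond, and next to C7, an atom that loses one. Each product is a cyclopentadiene with C4 as its saturated ring carbon, bearing the silyl group and the varied group, and with C7 keeping its hydrogen.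

No lower barrier is named where the two lie within 1.0 kcal/mol; a barrier means, for both members, the height above the reactant at its lowest located minimum; each structure is the one optimised at B3LYP-D3(BJ)/def2-SVP, whatever the level of its energy; the numbers compared are electronic energies in the gas phase.

For the 3-methoxyphenyl member the barrier at B3LYP-D3(BJ)/def2-SVP is 17.0 kcal/mol, for the methoxy member it is 20.9 kcal/mol: the 3-methoxyphenyl member has the lower one, by 3.9 kcal/mol.

The 3-methoxyphenyl member's barrier stands at 16.6 kcal/mol and the methoxy member's at 20.3 kcal/mol at B3LYP-D3(BJ)/def2-TZVP: the two lie 3.7 kcal/mol apart, and the 3-methoxyphenyl member has the lower barrier.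

The 3-methoxyphenyl member's barrier moves by -0.4 kcal/mol from B3LYP-D3(BJ)/def2-SVP to B3LYP-D3(BJ)/def2-TZVP, the methoxy member's by -0.6 kcal/mol; taken as the methoxy member's barrier less the 3-methoxyphenyl member's, the gap is +3.9 kcal/mol at B3LYP-D3(BJ)/def2-SVP and +3.7 kcal/mol at B3LYP-D3(BJ)/def2-TZVP, a move of 0.2 kcal/mol.

For the 132 pairs counted in this class, which 107 reactions make up, by size, the median move is 0.4 kcal/mol for a barrier and 0.3 kcal/mol for a gap, and eight gaps of ten move by 0.6 kcal/mol or less; of the 98 pairs whose gap is called at B3LYP-D3(BJ)/def2-SVP, the order is kept at B3LYP-D3(BJ)/def2-TZVP by 93, turned round by none and too close to call for 5; this pair is among those counted.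

When a further pair of the class is taken up, the gap at B3LYP-D3(BJ)/def2-SVP stands for the gap at B3LYP-D3(BJ)/def2-TZVP, give or take 0.6 kcal/mol in eight cases of ten; against a gap's 0.3 kcal/mol, a barrier's own median move is 0.4 kcal/mol: more, but not twice as much; the 0.6 kcal/mol comes from the spread of the gaps' moves and holds nothing of the error of either level.

With 0.2 kcal/mol, the move of this pair's gap lies within the 0.6 kcal/mol that eight of ten keep; the order of the two holds, with the 3-methoxyphenyl member the lower at B3LYP-D3(BJ)/def2-SVP as at B3LYP-D3(BJ)/def2-TZVP.

How often such an estimate holds was counted on some computed cases of the class; for further cases it may hold less often.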